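The first thought on seeing `[CH2:3](c1cc(Cl)c(Cl)cc1)[c:4]1c2c(c(n(n1)C)=O)cccc2.[O:6][N:9]1C(=O)c2ccccc2C1=O>>Clc1ccc(cc1Cl)[CH:3][c:4]1c2ccccc2c(n(C)n1)=O.O=C1c2ccccc2C(=O)[N:9]1[OH:6]` would be that the carbon radical left at C3 should be delocalised into both the dichlorophenyl ring and the fused heterocycle. The forecaster had the structures, the changing bonds, the method and what was asked, but no number. In kind, the step is a hydrogen atom transfer to the phthalimide N-oxyl radical.

From that delocalisation the forecaster judged the C3-H3 bond to be weak, clearly weaker than a simple benzylic one. It thought the oxygen-hydrogen bond gained in the product fairly strong for its family. Polar effects were expected to work slightly against the step. The forecaster reasoned that the strongly electrophilic oxyl would prefer an electron-rich hydrogen donor. It argued that the two chlorines and the electron-poor diazine ring remove density from C3, so charge-transfer stabilisation of the transition state should be modest. A further cost was expected at C3. The forecaster pictured a carbon flanked by two aryl groups that must present its hydrogen to the oxyl. To the forecaster the planarisation at that centre would be only partly developed at the saddle point. Loss of zero-point energy in the carbon-hydrogen stretch should lower the electronic barrier a little, and stiffening of soft modes should add some free energy back. The forecaster settled on one figure for the barrier from these points.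

For the geometry the forecaster pictured a nearly central transfer. The forecaster reasoned that oxygen-hydrogen distances run intrinsically shorter than carbon-hydrogen ones, so H3-O6 should be the shorter of the two at the transition state.

Now the calculation. For the numbers that follow, the measure is gas-phase free energy (low modes treated after Grimme, at 298 K and 1 atm), from the partners' complex. The structures and energies were produced by OrbMol v2 (a neural network potential). The potential stands in for ωB97M-V with def2-TZVPD. A small network taught on like steps at the potential's target DFT level adjusted the electronic energies and left the geometries unchanged.

The overall step comes with a -1.2 kcal/mol reaction energy, from start to end of the path, the products staying together as one complex. The saddle point presents a 17.9 kcal/mol barrier, and the blind forecast of 12.5 kcal/mol for the barrier lies 5.4 kcal/mol under the calculated value. The start is one located arrangement of the partners, in one conformer, which need not be the lowest.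

Geometry comes next, beginning with the bonds beside the transferring hydrogen. The carbon framework shows C4-C3 measuring 1.51 Å in the path's first minimum, C4-C3 measuring 1.48 Å at the saddle point and C4-C3 measuring 1.42 Å in the path's last minimum. The nitrogen-oxygen bond contributes N9-O6 measuring 1.25 Å at the reactant end of the path, N9-O6 measuring 1.32 Å in the transition state and N9-O6 measuring 1.36 Å in the path's last minimum.

The bond that breaks is the next to examine. The calculation sets C3-H3 measuring 1.09 Å at the path's reactant end beside a C3-H3 separation of 1.31 Å at the saddle point. The forecast of 1.30 Å for C3-H3 is 0.01 Å shorter than the calculated value.

Turning to the oxygen, the optimised structures pair H3-O6 measuring 0.98 Å at the end of the path with H3-O6 measuring 1.25 Å at the saddle. The forecast of 1.21 Å for H3-O6 is 0.04 Å shorter than the calculated value. A hydrogen bond that is not drawn joins the former H3 to a ring nitrogen (one bond from C4) at the end. Thermal terms were taken from the uncorrected potential.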